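Look with me at the groups around the reacting atoms in `C=C[CH2:5][CH2:2][O:4][C:7](C(F)(F)F)=[O:8]>>C=C[CH:5]=[CH2:2].FC(F)(F)[C:7](=[O:4])[OH:8]`: C5 carries a vinyl group and H5, its neighbour C2 is a methylene carbon bonded to the ester oxygen O4, and the carbonyl carbon C7 bears a trifluoromethyl group.

The step drawn here, read from left to right, is an ester pyrolysis (syn elimination of an acid from a carboxylic or carbonic ester).

What do you have on the left? One molecule, `C=C[CH2:5][CH2:2][O:4][C:7](=[O:8])C(F)(F)F`, the butenyl ester of trifluoroacetic acid, with its carbonyl oxygen O8 double-bonded to C7. And on the right? Two molecules: butadiene, `C=CC=C`, and trifluoroacetic acid, `O=C(O)C(F)(F)F`.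

Which bonds are gone on the product side? You lose two: C2-O4 breaks, which parts the chain from the ester oxygen, and H5-C5 breaks as well. Which bond is new? H5 passes from C5 to O8, and H5-O8 forms.

What becomes of the bonds in between? C5-C2 rises to a double bond, and that double bond stands next to the vinyl group in the diene. O4-C7 rises to a double bond, and C7-O8 drops to a single bond. You can see that the two oxygens trade roles: O4 is the carbonyl oxygen of the acid, and O8 is its hydroxyl oxygen. At the transition state, the reacting atoms form a ring of six atoms.

Electronic energies in the gas phase are used throughout; a reaction energy is the difference between the separate, relaxed molecules of the two sides; both levels are run on one set of geometries, from B3LYP-D3(BJ)/def2-SVP.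

At B3LYP-D3(BJ)/def2-SVP this step's reaction energy is 17.3 kcal/mol; at ωB97M-V/def2-TZVP it is 16.0 kcal/mol; the shift is -1.3 kcal/mol.

For this class (220 counted steps), the shift has a median of -2.0 kcal/mol, eight of ten from -3.3 kcal/mol to -0.9 kcal/mol; this step is among those counted and lies inside that span.

As to a further step of the class, the reaction energy at ωB97M-V/def2-TZVP is estimated as the one at B3LYP-D3(BJ)/def2-SVP less 2.0 kcal/mol, usually to within 1.3 kcal/mol (how far that span reaches from its median); it is the shift's spread that the margin measures: how near either level comes to the true value is another matter.

Worked on this step, 17.3 kcal/mol less 2.0 kcal/mol makes 15.3 kcal/mol, against 16.0 kcal/mol at ωB97M-V/def2-TZVP; the two values lie 0.7 kcal/mol apart, inside the margin.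

How often such an estimate holds was counted on some computed cases of the class; for further cases it may hold less often.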